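The reaction as drawn is `[Cl:2][c:1]1c(C2C(C(=O)OC)=C(NC(=C2C(=O)OC)C)C)n2cc(Cl)sc2n1.C[NH:6]C>>O=C(C1C(C(C(OC)=O)=C(NC=1C)C)c1[c:1]([NH+:6](C)C)nc2sc(Cl)cn21)OC.[Cl-:2]`. The substrate carries two fused five-membered rings. One of them holds sulfur, with a chlorine on the carbon next to it, and the other holds two nitrogens and bears a six-membered ring with a ring nitrogen, two methyl groups and two ester groups. C1 bears Cl2, and its ring neighbours are a ring nitrogen and the carbon that carries the ester-bearing ring. In the dimethylamine, N6 bears two methyl groups and one hydrogen. Between the two sides C1-N6 forms and C1-Cl2 breaks; in the product N6 keeps its hydrogen and carries a formal positive charge, and Cl2 stands apart as chloride. The drawing shows an attack by a neutral amine on a heteroaryl carbon that bears chlorine. The saddle point is one structure, yet its barrier can be quoted as several numbers, each of them correct. How high is the barrier of this step? Which kind of energy is meant, and from which zero is it counted? As for the energies, barriers start from the separated molecules, as gas-phase electronic energy, if nothing else is said. Energies and coordinates were produced by OrbMol v2 (a neural network potential). The plainest count comes first: this step has a barrier that comes to 32.7 kcal/mol above the separate molecules, in electronic energy. The next kind of energy on hand carries a special treatment of the soft vibrations. The treatment of low modes after Grimme places the entropy of each vibration between that of a harmonic oscillator and that of a free rotor, the closer to the rotor the softer the vibration, while zero-point energy and enthalpy stay harmonic. With that treatment in place, the barrier counted from the separate molecules climbs by 13.9 kcal/mol when free energy (298 K, 1 atm, low modes after Grimme) takes the place of electronic energy. This puts the step at a barrier that comes to 46.6 kcal/mol above the separated molecules, in free energy. From where is the barrier counted? The two partners can be taken apart from each other, or as the pair that they form. For the pair, the calculation yields a barrier that comes to 40.8 kcal/mol above the partners' complex, in electronic energy. Counting from the complex of the two partners instead of the separated molecules adds 8.1 kcal/mol to the electronic barrier. The same pair, in the other kind of energy, gives a barrier that comes to 41.5 kcal/mol above the two partners' complex, in free energy. The step has a reaction energy that comes to -18.9 kcal/mol between the two end minima, where the products stay together as an ion pair (from the complex, not from the separate molecules), in electronic energy. The path began from a single initial conformer. The potential approximates ωB97M-V in def2-TZVPD. One shift fitted to DFT on steps of this kind lowered the energy of the saddle point by three tenths of a kcal/mol.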